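Of the two bonds that trade places in this step, which has come further by the time the saddle point is reached, the one being lost or the one being made? The reaction as drawn is `C[C:3]#[C:4][CH2:1][N@+:6](C)(c1ccccc1F)[O-:7]>>C[C:3](=[C:4]=[CH2:1])[O:7][N:6](C)c1ccccc1F`. The step drawn here, read from left to right, is a [2,3] shift of propargylamine N-oxides to O-allenyl hydroxylamines.

What can be read off the structures? N6 carries a formal positive charge and O7 a formal negative one. N6 also bears a methyl group, a fluorine-bearing phenyl ring and the methylene carbon C1. C1 is joined to C4, and C3, at the far end of the triple bond, carries a methyl group. On the product side, C3-O7 forms and C1-N6 breaks, while O7 stays on N6. C3-C4, a triple bond as drawn, drops to a double bond, and C4-C1 gains double-bond character. Does the loss of C1-N6 run ahead of the new contact, or the other way round?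

Which distances mark the saddle point? The optimised structure has C3-O7 at 2.53 Å and C1-N6 at 2.00 Å at the transition state. The two ends of the path have C1-N6 measuring 1.54 Å at the reactant end of the path and C3-O7 measuring 1.39 Å at the product end of the path. What common yardstick serves for a bond being made and a bond being lost? Take the bond order: by bond order is meant the Wiberg bond order in the IAO basis, by charge the IAO charge, at B3LYP-D3(BJ)/def2-SVP. C3-O7 has made 11% of its change in bond order at the transition state, and C1-N6 has made 46% of its change in bond order. At the transition state, C1-N6 is further along than C3-O7. And the position of the saddle point on the path? On average the two forming and breaking bonds stand at 29% of their change in bond order at the transition state, and the saddle point is early.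

What of the carbon chain between the two reacting ends? The saddle point has a bond order of 2.56 for C3-C4 at the transition state and a bond order of 1.28 for C4-C1. Where does the charge on the migrating oxygen stand? Beside a charge of -0.68 e on O7 at the reactant end of the path comes a charge of -0.53 e on O7 at the transition state. And on the carbon it has to reach? Beside a charge of -0.02 e on C3 at the reactant end of the path comes a charge of 0.04 e on C3 at the transition state.

Only now can the height of the climb be asked about. Energies are given in free energy (harmonic, 1 atm) at ωB97X-D/def2-TZVP//B3LYP-D3(BJ)/def2-SVP in the gas phase and a barrier is counted from the reactant at its lowest located minimum, unless something else is named. How much does the answer depend on the method? In the calculation, with the saddle point and the minima on both sides kept as optimised at B3LYP-D3(BJ)/def2-SVP, the barrier in free energy (harmonic, 1 atm) above the reactant at its lowest located minimum in the gas phase comes to 8.8 kcal/mol at B3LYP-D3(BJ)/def2-SVP, 9.1 kcal/mol at B3LYP-D3(BJ)/6-31G(d), 16.6 kcal/mol at M06-2X/6-31G(d), 17.2 kcal/mol at ωB97M-V/def2-TZVP and 15.9 kcal/mol at ωB97X-D/def2-TZVP. Where does the step end? The computed path closes with a reaction energy of -20.4 kcal/mol at ωB97X-D/def2-TZVP//B3LYP-D3(BJ)/def2-SVP in the gas phase, in free energy (harmonic, 1 atm), between the reactant and the product, each at its lowest located minimum.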